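The reactant `C[c:7]1o[c:1](=O)[n:3](C)[c:4]1O` is a ring of five atoms. C1 carries a carbonyl oxygen and is bonded to the ring oxygen on one side and to N3 on the other. N3 bears a methyl group and is joined to C4, which carries a hydroxyl group. C4 is joined to C7, which bears a methyl group and is bonded to the ring oxygen.

What has to happen to reach the product `C[C:7]1(/[C:4](O)=[N:3]/C)O[C:1]1=O`? N3-C1 breaks and C1-C7 forms. C1, C7 and the oxygen between them then make up a ring of three atoms, with the carbonyl oxygen still on C1. The other piece of the old ring hangs on C7 as a side chain: C4 with its hydroxyl group, and N3 with its methyl group. In the drawings N3-C4 rises to a double bond and C4-C7 drops to a single bond. C1, N3, C4 and C7 are the four reacting atoms, and they form a ring of four atoms at the transition state.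

What would one expect from the drawings alone? The forecaster reasoned that a stabilised heterocycle is given up for a small ring, so that the product should lie high above the reactant. It concluded that the transition state would be late. The forecaster argued that several costs would have to be paid before the new carbon-carbon bond could give anything back, and it expected a very high barrier. On the sequence, the forecaster pictured C1 swinging away from N3 and expected the contact to C7 to close only afterwards. It therefore expected opening of the ring and then closure, a path in two stages through a single transition state.

Two conventions are needed for following the path. For the energies, barriers are counted from the minimum at the reactant end of the path; unless something else is named they are given in electronic energy, in the gas phase, at B3LYP-D3(BJ)/def2-SVP. For the bonds, the bond orders are of Wiberg's kind, in the IAO basis and the charges are IAO charges.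

Where do C1, C7 and N3 stand near the start of the stretch? The calculation finds that at 2% of the stretch of the path in which the bonds change the electronic energy at B3LYP-D3(BJ)/def2-SVP in the gas phase is 28.3 kcal/mol above the minimum at the reactant end of the path, with C1-C7 at 2.18 Å (bond order 0.01), N3-C1 at 1.45 Å (0.99).

The next place to look is the middle of the stretch, again at the gap between C1 and C7 and at the link from C1 to N3. There, at 51% of that stretch the energy is 67.4 kcal/mol, with C1-C7 at 1.88 Å (bond order 0.21), N3-C1 at 1.71 Å (0.66).

Where does the top of the path lie? In the computed path the transition state lies at 64% of the stretch of the path in which the bonds change. On the position of the saddle point, the blind forecast that the transition state would be late does not hold: judged by how far the bond changes have come, the transition state is central.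

How high is the top? The path itself has a barrier in electronic energy above the minimum at the reactant end of the path at B3LYP-D3(BJ)/def2-SVP in the gas phase that comes to 73.7 kcal/mol. A single-point energy on the same geometries yields a barrier in electronic energy above the minimum at the reactant end of the path at ωB97M-V/def2-TZVP//B3LYP-D3(BJ)/def2-SVP in the gas phase that comes to 72.4 kcal/mol. The blind forecast of 55.0 kcal/mol for the barrier in electronic energy above the minimum at the reactant end of the path at B3LYP-D3(BJ)/def2-SVP in the gas phase lies 18.7 kcal/mol under the calculated value.

How do the two bonds at C1 share the stretch? For the one, N3-C1 reaches half of its change at 58% of the stretch of the path in which the bonds change; for the other, C1-C7 reaches half of its change at 64% of that stretch. Turning to the sequence: the blind forecast that N3-C1 would change before C1-C7 along the path has the numbers leaning in its favour: they put N3-C1 ahead, though not by enough on every measure for a firm call.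

There remains the form of the path as a whole, and here the forecast that the path would run in two stages does not hold: the path runs in one stage.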